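Which bonds are made and broken in the reaction `C[C:13]1=[CH:11][CH:8]=[C:10](c2ccco2)[CH2:5][CH2:1]1.Cl[C:12]#[CH:6]>>C[c:13]1[cH:11][cH:8][c:10](-c2ccco2)[cH:5][cH:1]1.Cl[CH:12]=[CH2:6]`, and which molecules stand on its two sides?

As drawn, from left to right, this step is a transfer of two hydrogens from a cyclohexadiene to an alkyne, drawn as one step.

Two bonds form, H5-C6 and H1-C12, and two break, H5-C5 and C1-H1. H5 passes from C5 to C6, and H1 passes from C1 to C12.

The cyclohexadiene on the left is a six-membered carbon ring that carries a methyl group and a furyl group, the latter joined through the furan carbon next to the oxygen. Its ring runs C13, C11, C8, C10, C5, C1 and closes back to C13. C13-C11 and C8-C10 are double bonds, with the single bond C11-C8 between them. The methyl group stands on C13 and the furyl group on C10. C5 and C1 are neighbouring methylene carbons: C5 is bonded to C10 and holds H5 and a second hydrogen, and C1 is bonded to C13 and holds H1 and a second hydrogen.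

The alkyne is chloroethyne: C12 bears the chlorine and C6 bears a single hydrogen.

On the right, the six ring carbons form a benzene ring with the methyl and furyl groups para to each other, and C5 and C1 each keep one hydrogen. C5-C1, C5-C10, C1-C13 and C11-C8 gain double-bond character.

The second product is chloroethene. C6-C12, a triple bond on the left, is a double bond here, with the chlorine and the former H1 on C12, and H5 and the original hydrogen on C6.

Each reaction energy is taken between the separate, relaxed molecules of the two sides; the two levels differ in how the energy is computed, not in the structures: the geometries are those of B3LYP-D3(BJ)/def2-SVP; electronic energies in the gas phase are used throughout.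

This step's reaction energy is -56.5 kcal/mol at B3LYP-D3(BJ)/def2-SVP and -53.4 kcal/mol at ωB97M-V/def2-TZVP; that is a shift of +3.1 kcal/mol.

In this class, with 46 steps counted, the shift has a median of +4.2 kcal/mol, eight of ten from +3.3 kcal/mol to +5.3 kcal/mol; among those counted, this step lies under that span.

Given a further step of the class, its reaction energy at B3LYP-D3(BJ)/def2-SVP plus 4.2 kcal/mol stands for the one at ωB97M-V/def2-TZVP, with a margin of 1.1 kcal/mol, as far as that span reaches from the median; the margin is on the shift between the two levels alone, not on how accurate either level is.

Applied to this step, the rule turns -56.5 kcal/mol into -52.3 kcal/mol (plus 4.2 kcal/mol), where ωB97M-V/def2-TZVP gives -53.4 kcal/mol; the difference, 1.1 kcal/mol, is inside the margin; the rule aside, 3.1 kcal/mol separates the value at B3LYP-D3(BJ)/def2-SVP from the value at ωB97M-V/def2-TZVP; since the margin is the span's longer side, a step beyond the end nearer the median can still lie inside it.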